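The forecaster could see the structures of this step, the bonds that change, the level and the medium. It could see no number from the calculation: no energy, no length and no bond order.

The step as drawn is `O=c1o[cH:9][cH:7][cH:3][cH:5]1.COC[C:2](C(=O)OC)=[CH2:8]>>COC[C@@:2]1(C(=O)OC)[C@H:9]2OC(=O)[C@H:5]([CH:3]=[CH:7]2)[CH2:8]1`.

As drawn, from left to right, this step is a Diels-Alder reaction of a 2-pyrone with an alkene.

Partner A is `O=c1[cH:5][cH:3][cH:7][cH:9]o1`, which bears C3, C5, C7 and C9, and partner B is `[CH2:8]=[C:2](COC)C(=O)OC`, which bears C2 and C8.

The ring oxygen sits on C9 and the carbonyl carbon sits on C5. C8 is a methylene end, and C2 bears the ester group and the methoxymethyl group. C5-C8 and C9-C2 form in the same step. In the drawn product, C8-C2 drops to a single bond and C3-C7 rises to a double bond.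

What height of barrier did these structures suggest? The forecaster judged partner A a poor diene because its ring would have to give up delocalization at the transition state. It also expected the two groups on C2 to raise the barrier. The forecaster inferred its figure from these two costs.

What of the two new bonds? The forecaster reasoned that C8 should be the electrophilic end of the alkene and should reach C5 by the shorter bond. The forecaster expected C9-C2 to stay behind because C2 would become a quaternary center and would carry negative character stabilized by the ester group. The forecaster concluded from this uneven pair that the transition state would be central.

How many stages does the path have? Along the path the bonds change in one stage.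

How long are the new bonds at the saddle point? The optimised structure has C5-C8 at 2.12 Å at the transition state. The forecast of 2.15 Å for C5-C8 was 0.03 Å too long, which counts as a hit. The other new bond appears as C9-C2 at 2.28 Å. The forecast of 2.60 Å for C9-C2 was 0.32 Å too long. The path ends with C5-C8 at 1.56 Å at the product end of the path and C9-C2 at 1.57 Å.

Bond orders are Wiberg bond orders in the IAO basis and charges are IAO charges, at B3LYP-D3(BJ)/def2-SVP. The saddle point carries C5-C8 with a bond order of 0.44 at the transition state and C9-C2 with a bond order of 0.32. The ring of partner A has C3-C7 with a bond order of 1.49, C5-C3 with a bond order of 1.32 and C7-C9 with a bond order of 1.35. The old double bond of partner B appears as C8-C2 with a bond order of 1.39.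

Where on the path does this structure lie? C5-C8 stands at 46% of its change in bond order, and C9-C2 stands at 34% of its change in bond order. The two forming bonds have made 40% of their change in bond order on average, and the structure has a synchronicity of 0.85 at the transition state. The blind forecast that the transition state would be central holds: the saddle point is central.

What does it cost to bring the two molecules to this geometry? What follows is electronic energy at ωB97M-V/def2-TZVP on geometries from B3LYP-D3(BJ)/def2-SVP in the gas phase wherever nothing else is named, with each barrier counted from the complex of the two partners. The 21.6 kcal/mol of electronic energy to distort partner A, the 14.0 kcal/mol of electronic energy to distort partner B and the electronic interaction energy of -22.8 kcal/mol between them add up to the barrier of 12.8 kcal/mol in electronic energy above the separated molecules at B3LYP-D3(BJ)/def2-SVP in the gas phase.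

And the frontier orbitals of the two partners? The gap from the HOMO of partner A to the LUMO of partner B at B3LYP-D3(BJ)/def2-SVP, 5.2 eV, and the gap from the HOMO of partner B to the LUMO of partner A at B3LYP-D3(BJ)/def2-SVP, 5.0 eV, are about the same.

What does a continuum medium do to the barrier? Going from the gas phase to the SMD (solvation model based on density) continuum model of toluene at B3LYP-D3(BJ)/def2-SVP, in electronic energy, moves the barrier, counted from the separated molecules, by 0.4 kcal/mol, which counts as about the same. Going from the gas phase to the SMD (solvation model based on density) continuum model of acetonitrile at B3LYP-D3(BJ)/def2-SVP, in electronic energy, moves the barrier, counted from the separated molecules, by 0.3 kcal/mol, which counts as about the same.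

How much energy does the whole step release? The calculation places the product at a reaction energy of -23.8 kcal/mol in electronic energy between the minima at the two ends of the path at ωB97M-V/def2-TZVP//B3LYP-D3(BJ)/def2-SVP in the gas phase.

How high is the barrier itself? One further functional gives a barrier in electronic energy above the complex of the two partners at PBE0-D3(BJ)/def2-TZVP//B3LYP-D3(BJ)/def2-SVP in the gas phase that comes to 17.6 kcal/mol. Another gives a barrier in electronic energy above the complex of the two partners at M06-2X/def2-TZVP//B3LYP-D3(BJ)/def2-SVP in the gas phase that comes to 22.1 kcal/mol. The main method of this account arrives at a barrier in electronic energy above the complex of the two partners at ωB97M-V/def2-TZVP//B3LYP-D3(BJ)/def2-SVP in the gas phase that comes to 22.4 kcal/mol. The blind forecast of 23.0 kcal/mol for the barrier in electronic energy above the complex of the two partners at ωB97M-V/def2-TZVP//B3LYP-D3(BJ)/def2-SVP in the gas phase was 0.6 kcal/mol too high, which counts as a hit.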